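Study notes, for later. At the reactant end of the path there are two separate molecules, and every bond is as drawn on the left of the arrow. The step in full: `C[C:7]#[N+:2][S-:6].CC[C:1](C1CC1)=[O:9]>>CC[C@@:1]1(C2CC2)[S:6][N:2]=[C:7](C)[O:9]1`. The step drawn here, read from left to right, is a 1,3-dipolar cycloaddition of a nitrile sulfide to a carbonyl group.

Start with the nitrile sulfide, `C[C:7]#[N+:2][S-:6]`. C7 carries the methyl group and is drawn with a triple bond to N2, which bears the formal positive charge. N2 is singly bonded to S6, which bears the formal negative charge. The ketone is `CC[C:1](C1CC1)=[O:9]`: C1 is double-bonded to O9 and carries an ethyl group and a cyclopropyl group.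

The product, `CC[C@@:1]1(C2CC2)[S:6][N:2]=[C:7](C)[O:9]1`, holds a five-membered ring. Going round that ring, the atoms are C1, S6, N2, C7 and O9, and O9 is joined back to C1. Two bonds form: C7-O9 and S6-C1. O9-C1 drops to a single bond. C7-N2 is drawn triple in the nitrile sulfide and double in the product. N2 and S6 carry no formal charge in the product. There, C1 has four single bonds: to O9, to S6, to the ethyl group and to the cyclopropyl group.

Energies come in from here: barriers are counted from the complex of the two partners; unless something else is named they are given in electronic energy, in the gas phase, at B3LYP-D3(BJ)/def2-SVP. Also, by bond order is meant the Wiberg bond order in the IAO basis.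

Two atom pairs to watch along the path: C7 with O9, and S6 with C1. At 1% of the stretch of the path in which the bonds change the electronic energy at B3LYP-D3(BJ)/def2-SVP in the gas phase is 5.7 kcal/mol above the complex of the two partners, with C7-O9 at 2.50 Å (bond order 0.03), S6-C1 at 2.95 Å (0.07).

Where does the transition state lie? The transition state lies at 47% of the stretch of the path in which the bonds change.

What do C7-O9 and S6-C1 look like at that point? At 47% of the stretch of the path in which the bonds change the electronic energy at B3LYP-D3(BJ)/def2-SVP in the gas phase is 14.9 kcal/mol above the complex of the two partners, with C7-O9 at 1.92 Å (bond order 0.33), S6-C1 at 2.58 Å (0.35).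

How high is the climb? The computed climb comes out as a 14.9 kcal/mol barrier in electronic energy above the complex of the two partners at B3LYP-D3(BJ)/def2-SVP in the gas phase. Beside it stands a 15.9 kcal/mol barrier in electronic energy above the complex of the two partners at ωB97M-V/def2-TZVP//B3LYP-D3(BJ)/def2-SVP in the gas phase.

How far have the bond changes come at the transition state? Judged by how far the bond changes have come at the transition state, 35% on average (under 40% early, over 60% late), the transition state is early; the per cent of the stretch says where it lies on the way, which is another measure. The path has a single stage.

Now back to C7-O9 and S6-C1. At 76% of the stretch of the path in which the bonds change the electronic energy at B3LYP-D3(BJ)/def2-SVP in the gas phase is 1.2 kcal/mol above the complex of the two partners, with C7-O9 at 1.51 Å (bond order 0.84), S6-C1 at 2.36 Å (0.67).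

The point at 76% of that stretch is not the path's end: its energy stands 19.3 kcal/mol above the minimum at the product end of the path. The calculation gives a -18.1 kcal/mol reaction energy in electronic energy between the minima at the two ends of the path at B3LYP-D3(BJ)/def2-SVP in the gas phase. This step's reaction energy is better taken from ωB97M-V/def2-TZVP, which on the same geometries gives -26.4 kcal/mol.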